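The problem: `C=[CH:1][CH:4](N)[NH:8][N:2](N)[NH2:5]>>[H]/[N:8]=[CH:4]/N.C=[CH2:1].[H]/[N:5]=[N:2]\N` is a single step in which one molecule gives three. How high is the barrier, and how long are C1-H5, N5-H5, N2-N8 and C4-C1 at the transition state? On the convention of the answer: barriers are counted from the reactant as the data set optimised it on its own; unless something else is named they are given in electronic energy, in the gas phase, at B3LYP-D3/TZVP. The energies are the RGD1 data set's own, at B3LYP-D3/TZVP; the set assigned the saddle point to this reaction with a trained classifier and reports no path followed from it at a DFT level; bond orders and charges are ours, at B3LYP-D3(BJ)/def2-SVP on the data set's geometries.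

Which bonds change? In the reactant `C=[CH:1][CH:4](N)[NH:8][N:2](N)[NH2:5]` the vinyl carbon C1 is bonded to C4, C4 to N8, N8 to N2, and N2 to N5, which bears H5. In the products the former H5 sits on C1, giving `C=[CH2:1]`. The bond C1-H5 forms, and N5-H5 breaks. N2-N8 breaks and C4-C1 breaks, which leaves `[H]/[N:8]=[CH:4]/N` and `[H]/[N:5]=[N:2]\N`. C4-N8 rises to a double bond, and N2-N5 rises to a double bond as well.

What kind of transition state is this? The atoms H5, C1, C4, N8, N2 and N5 close a ring of six, so all the changes can be written in one cyclic arrangement.

How high would one place the barrier from the structures alone? The forecaster reasoned that six electrons shift around the ring and that no intermediate should be needed. It reasoned that the amino groups on C4 and N2 would support the two growing double bonds. The forecaster thought that the weakness of a nitrogen-nitrogen single bond should reduce the cost. Against this, the forecaster argued that a carbon-carbon bond and an N-H bond would also have to stretch, and that the hydrogen would have to go to a carbon that it judged not particularly basic.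

For this case the calculation gives a barrier of 56.9 kcal/mol in electronic energy at B3LYP-D3/TZVP in the gas phase (above the reactant as the data set optimised it on its own). On the height of the climb: the blind forecast of 33.0 kcal/mol for the barrier in electronic energy at B3LYP-D3/TZVP in the gas phase (above the reactant as the data set optimised it on its own) came out 23.9 kcal/mol too low.

What do the two sides look like in energy? The calculation gives a reaction energy of -3.5 kcal/mol in electronic energy at B3LYP-D3/TZVP in the gas phase (between the molecules of the two sides, each as the data set optimised it on its own). For the back reaction it gives a reverse barrier of 60.5 kcal/mol in electronic energy at B3LYP-D3/TZVP in the gas phase (above the separate products, each as the data set optimised it on its own).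

Where does the hydrogen sit at the saddle point? The forecaster expected a roughly central transfer. It pictured the N-H bond as stretched beyond its normal length, and it expected the new bond to carbon to be partly made but still long.

The calculated geometry has C1-H5 at 1.68 Å at the transition state and N5-H5 at 1.09 Å. On the new bond to carbon: the forecast of 1.42 Å for C1-H5 came out 0.26 Å too short. On the bond to nitrogen: the forecast of 1.27 Å for N5-H5 came out 0.18 Å too long.

How far apart are the heavy atoms of the two breaking skeleton bonds? The saddle point shows N2-N8 at 2.08 Å and C4-C1 at 2.18 Å.

How far has each bond come? For the meaning of the quantities used: the charges are IAO charges and the bond orders are of Wiberg's kind, in the IAO basis, at B3LYP-D3(BJ)/def2-SVP on the data set's geometries. For the hydrogen, C1-H5 has made 20% of its change in bond order at the transition state, and N5-H5 has made 23% of its change in bond order. For the skeleton, N2-N8 has made 61% of its change in bond order, and C4-C1 has made 61% of its change in bond order. Comparing skeleton and hydrogen, at the transition state, C4-C1 is further along than C1-H5, and at the transition state, N2-N8 is further along than N5-H5. The two bonds that become double show an N2-N5 bond order of 1.35 at the transition state and a C4-N8 bond order of 1.41.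

Where does the charge sit in the ring? The carbon that receives the hydrogen carries a charge of -0.38 e on C1, and the hydrogen itself has a charge of 0.26 e on H5.

Answer: a barrier of 56.9 kcal/mol in electronic energy at B3LYP-D3/TZVP in the gas phase (above the reactant as the data set optimised it on its own); C1-H5 at 1.68 Å and N5-H5 at 1.09 Å and N2-N8 at 2.08 Å and C4-C1 at 2.18 Å at the transition state.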